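The problem as set concerns the fragmentation `C/[C:3](=[N:7]/[N:6](C)O)[C:5](N)=O>>C[N:6](O)[C:5](N)=O.C[C:3]#[N:7]`, in which one reactant gives two products. What barrier does the calculation assign to this step, and what reaction energy? The answer is wanted in the following convention. The RGD1 data set gives the saddle point and the energies: electronic energies at B3LYP-D3/TZVP in the gas phase, each side as the set optimised it, each molecule on its own. Ours, on the set's geometries, are the bond orders (Wiberg, IAO basis) and the IAO charges, at B3LYP-D3(BJ)/def2-SVP. The set assigned the saddle point to this reaction with a trained classifier, and it reports no path followed from it at a DFT level.

The solution begins with the drawn structures. In the reactant, C3 bears a methyl group, a double bond to N7 and a single bond to the amide carbon C5. N7 is bonded to N6, which carries a methyl group and a hydroxyl group. In the products N6 is attached to C5, and C3 and N7 make up the cyano group of the second molecule. N6-C5 forms, C5-C3 breaks and N6-N7 breaks. The reacting atoms form a ring of four atoms at the transition state.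

How high should such a saddle point lie? The forecaster reasoned that both products are strongly stabilised, so that the energy released should bring the barrier down. It thought, even so, that a small ring with poorly aligned orbitals would remain costly. The forecaster expected the new bond from N6 to C5 to be well advanced at the saddle point, and it expected the bond between the two nitrogen atoms to be stretched but not yet gone.

For the height of the saddle point the data set has a barrier of 61.4 kcal/mol above the reactant. On that quantity: the blind forecast of 37.0 kcal/mol for the barrier was 24.4 kcal/mol too low. The balance between the two sides is a reaction energy of -15.9 kcal/mol, and the back reaction faces a reverse barrier of 77.2 kcal/mol above the separate products.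

The remaining question is the geometry of the four-atom ring. The optimised structure has 1.71 Å for N6-C5 and 1.75 Å for C5-C3 and 2.05 Å for N6-N7 at the transition state. The forecast of 1.92 Å for N6-C5 was 0.21 Å too long. As to the nitrogen-nitrogen distance, the forecast of 1.82 Å for N6-N7 was 0.23 Å too short. In terms of bond order, N6-C5 has made 59% of its change in bond order, and N6-N7 has made 58% of its change in bond order.

Answer: a barrier of 61.4 kcal/mol above the reactant at B3LYP-D3/TZVP; a reaction energy of -15.9 kcal/mol at B3LYP-D3/TZVP.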